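`Cl[C:3][CH2:1]C1CCC1`

Start with the carbon labelled C3 in `Cl[C:3][CH2:1]C1CCC1`. It has two neighbours as drawn, a chlorine atom and C1, and it bears no hydrogen. Its neighbour C1 carries three further groups: a ring, the hydrogen H1 and one other hydrogen. That ring is saturated, has four carbon atoms and is attached through one of them. The chlorine atom thus sits on one reacting carbon and the ring sits on the other.

Now set the two sides against each other: `Cl[C:3][CH2:1]C1CCC1>>Cl/[CH:3]=[CH:1]/C1CCC1`. On the right-hand side the former H1 stands on C3, and C1 keeps the ring and its other hydrogen. The chlorine atom stays on C3, and the ring keeps all its bonds as drawn. H1-C3 forms and H1-C1 breaks. C1-C3 rises to a double bond, with the chlorine atom and the ring drawn on opposite sides of it. As drawn, from left to right, this step is a 1,2-shift of hydrogen in a singlet carbene.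

Three things remain open from the drawing: where the transition state lies, how far the changing bonds have come there, and how high the barrier stands. The path runs in one stage. Where along this path does the transition state lie? The transition state lies at 52% of the stretch of the path in which the bonds change.

Next comes the measure for the change in H1-C3 and H1-C1. Bond orders are Wiberg bond orders in the IAO basis and charges are IAO charges. How far have these two bonds come at the transition state? The two forming and breaking bonds have made 46% of their change in bond order at the transition state, on average: by that measure (under 40% early, over 60% late) it is central; where it lies on the way, in per cent of the stretch, is another measure.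

The energies enter here. Barriers are counted from the minimum at the reactant end of the path; unless something else is named they are given in electronic energy, in the gas phase, at B3LYP-D3(BJ)/def2-SVP. What are the distances from H1 to its two carbon neighbours at the transition state, and what is the energy there? At 52% of the stretch of the path in which the bonds change the electronic energy at B3LYP-D3(BJ)/def2-SVP in the gas phase is 9.5 kcal/mol above the minimum at the reactant end of the path, with H1-C3 at 1.32 Å (bond order 0.45), H1-C1 at 1.31 Å (0.46).

How high is the barrier of the step? The calculation gives a barrier in electronic energy above the minimum at the reactant end of the path at B3LYP-D3(BJ)/def2-SVP in the gas phase that comes to 9.5 kcal/mol. Right beside it stands a barrier in electronic energy above the minimum at the reactant end of the path at ωB97M-V/def2-TZVP//B3LYP-D3(BJ)/def2-SVP in the gas phase that comes to 8.8 kcal/mol.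

What do H1-C3 and H1-C1 look like towards the close of the stretch in which they change? At 99% of the stretch of the path in which the bonds change the electronic energy at B3LYP-D3(BJ)/def2-SVP in the gas phase is 18.2 kcal/mol below the minimum at the reactant end of the path, with H1-C3 at 1.13 Å (bond order 0.89), H1-C1 at 1.77 Å (0.05).

At 99% of that stretch the path is not yet at its end: the energy there lies 43.2 kcal/mol above the minimum at the product end of the path. The step as drawn has a reaction energy in electronic energy between the minima at the two ends of the path at B3LYP-D3(BJ)/def2-SVP in the gas phase that comes to -61.4 kcal/mol.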